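The reactant `FC(F)(F)c1cccc([C:6]2=[CH:8][CH:3]=[CH:2]C[CH2:1]2)c1` is a six-membered ring with two double bonds, drawn at C6-C8 and C3-C2. The trifluoromethyl-substituted phenyl group sits on C6. Next to C6 stands the saturated carbon C1, which carries H1. In the product `FC(F)(F)c1cccc([C:6]2=[CH:1]C[CH2:2][CH:3]=[CH:8]2)c1` the same hydrogen stands on C2. In this step H1-C1 breaks and H1-C2 forms. C1-C6 rises to a double bond and C8-C3 rises to a double bond. C6-C8 drops to a single bond and C3-C2 drops to a single bond. No bond between heavy atoms is made or cut.

The forecaster reasoned that the ring would be too rigid to bring the two ends of the diene close. It mistook the carbon-hydrogen bond to be cut for an ordinary, unactivated one, though that bond is allylic. The aryl group was expected to lend only slight delocalization, since the forecaster thought that C6 takes no direct part in the transfer. For the reaction energy, the forecaster argued that both isomers should be conjugated dienes with equally substituted alkene carbons. It reasoned that the aryl group would cap the diene chain in the reactant, and that it would branch off an inner carbon in the product. The product should therefore lie slightly above the reactant.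

A convention comes before any value: energies are given in electronic energy at ωB97M-V/def2-TZVP//B3LYP-D3(BJ)/def2-SVP in the gas phase, unless something else is named, and a barrier is counted from the reactant at its lowest located minimum. The saddle point of the hydrogen shift stands for a 44.7 kcal/mol barrier in electronic energy above the reactant at its lowest located minimum at ωB97M-V/def2-TZVP//B3LYP-D3(BJ)/def2-SVP in the gas phase. On this height, the blind forecast of 38.0 kcal/mol for the barrier in electronic energy above the reactant at its lowest located minimum at ωB97M-V/def2-TZVP//B3LYP-D3(BJ)/def2-SVP in the gas phase was 6.7 kcal/mol too low. The two isomers are separated by a reaction energy of 0.7 kcal/mol in electronic energy between the separate, relaxed molecules of the two sides at ωB97M-V/def2-TZVP//B3LYP-D3(BJ)/def2-SVP in the gas phase. The blind forecast of 2.0 kcal/mol for the reaction energy in electronic energy between the separate, relaxed molecules of the two sides at ωB97M-V/def2-TZVP//B3LYP-D3(BJ)/def2-SVP in the gas phase was 1.3 kcal/mol too high, which counts as a hit.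

The same saddle point can be quoted in other kinds of energy. With the vibrational ground level included, going from electronic energy to electronic energy with zero-point energy at B3LYP-D3(BJ)/def2-SVP in the gas phase lowers the barrier, counted from the reactant at its lowest located minimum, by 3.5 kcal/mol. With thermal terms, going from electronic energy to enthalpy at B3LYP-D3(BJ)/def2-SVP in the gas phase lowers the barrier, counted from the reactant at its lowest located minimum, by 3.9 kcal/mol. The harmonic treatment yields a 42.4 kcal/mol barrier in free energy (harmonic, 1 atm) above the reactant at its lowest located minimum at ωB97M-V/def2-TZVP//B3LYP-D3(BJ)/def2-SVP in the gas phase. In the treatment of low modes after Grimme, the entropy of each vibration lies between that of a harmonic oscillator and that of a free rotor, closer to the rotor the softer the vibration, while zero-point energy and enthalpy stay harmonic. With it the calculation arrives at a 41.9 kcal/mol barrier in free energy (low modes after Grimme, 1 atm) above the reactant at its lowest located minimum at ωB97M-V/def2-TZVP//B3LYP-D3(BJ)/def2-SVP in the gas phase. At the other standard state stands a 41.9 kcal/mol barrier in free energy (low modes after Grimme, 1 M) above the reactant at its lowest located minimum at ωB97M-V/def2-TZVP//B3LYP-D3(BJ)/def2-SVP in the gas phase.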